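The path starts at its reactant end, before any bond has started to change, with a single molecule. Drawn with labels on the reacting atoms, the step is `O=[C:8]([CH:5]=[N+:4]=[N-:6])[CH2:9]C1OCCO1>>[N:6]#[N:4].O=[C:8]=[CH:5][CH2:9]C1OCCO1`. As drawn, from left to right, this step is a Wolff rearrangement.

What is the molecule at that end? It is `[N-:6]=[N+:4]=[CH:5][C:8](=O)[CH2:9]C1OCCO1`, a diazo ketone. C8 is its carbonyl carbon, and the oxygen on C8 carries no label of its own. C8 has two carbon neighbours, C5 and C9, each joined to it by a single bond as drawn.

What does C5 bear? C5 is the diazo carbon. It holds one hydrogen and is joined to N4 by a double bond. N4 carries a formal positive charge, and N6, the terminal nitrogen, carries a formal negative charge.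

What does C9 bear? C9 is a methylene carbon with two hydrogens. Its remaining bond goes to the carbon of a cyclic acetal group.

What is that group? It is a ring of five atoms, three carbons and two oxygens. Both oxygens are bonded to the ring carbon that holds the chain. Every bond of the ring is the same on both sides of the reaction as drawn.

Which bonds form and which break? One bond forms, C9-C5. Two bonds break, C9-C8 and C5-N4. C9 thus changes its carbon neighbour from C8 to C5, and it takes its two hydrogens and the acetal group with it. C8-C5 rises to a double bond. N4-N6 goes from the double bond of the diazo group to a triple bond.

What stands at the product end? There are two molecules. One is `[N:6]#[N:4]`, dinitrogen, made of N4 and N6. The other is `O=[C:8]=[CH:5][CH2:9]C1OCCO1`, a ketene. In the ketene, C8 has a double bond to its oxygen and a double bond to C5. C5 holds its hydrogen and C9, and C9 still carries the acetal ring. Neither product has formal charges as drawn.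

A bond's progress is the share made of its change in Wiberg bond order from end to end of the path; the energies, electronic, in the gas phase, at B3LYP-D3(BJ)/def2-SVP, count from the minimum at the reactant end of the path. This step's barrier is 44.1 kcal/mol and its reaction energy -23.8 kcal/mol. The saddle point in numbers: C9-C5 2.21 Å (bond order 0.18), C9-C8 1.59 Å (bond order 0.80) and C5-N4 2.22 Å (bond order 0.20).

At the saddle point the three forming and breaking bonds have come 40% of their way on the mean; its class, 90 steps computed alike, has a median of 40%, with eight of ten from 39% to 41%: this step lies at that median. Of these steps the half with a reaction energy of -23.2 kcal/mol or under has its saddle points at a median of 40%, the other half at 40%: in this class the two halves do not part clearly; this step is of the more downhill half. Three classes, computed alike and ordered by their median reaction energies, each with that median and, behind it, the median of how far the bonds have come at its saddle points: a 1,3-dipolar cycloaddition of a nitrile imine to an alkene, 273 steps: -56.0 kcal/mol, 23%; this step's class, 90 steps: -23.2 kcal/mol, 40%; a loss of carbon monoxide from a pyrrole-2,3-dione to an imidoylketene, 49 steps: +39.7 kcal/mol, 75%. This step's barrier is better taken from ωB97M-V/def2-TZVP, which on the same geometries gives 33.2 kcal/mol. For steps of this kind ωB97M-V/def2-TZVP puts the reaction energy about 10 kcal/mol lower than B3LYP-D3(BJ)/def2-SVP does, which would make it about -34 kcal/mol for this step. At ωB97M-V/def2-TZVP the median reaction energy for this step's class would be about -33 kcal/mol in place of -23.2 kcal/mol. At ωB97M-V/def2-TZVP the median reaction energy for the loss of carbon monoxide from a pyrrole-2,3-dione to an imidoylketene would be about +31 kcal/mol in place of +39.7 kcal/mol.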